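Reading the groups off `Fc1ccc([N:3]=[N+:4]=[N-:6])cc1.C/[CH:5]=[CH:9]/[N+](=O)[O-]>>C[C@H:5]1[N:6]=[N:4][N:3](c2ccc(F)cc2)[C@@H:9]1[N+](=O)[O-]`: the azide chain runs N3, N4, N6, and N3 carries the para-fluorophenyl ring. The alkene has a methyl group on C5 and a nitro group on C9. As drawn, from left to right, this step is a 1,3-dipolar cycloaddition of an azide to an alkene. In the product N3 is bonded to C9 and N6 to C5, so N3-C9 and N6-C5 are the two bonds that form, and a five-membered ring closes with N4 between N3 and N6. N3-N4 drops to a single bond, and so does C9-C5. The aryl ring stays on N3, the nitro group on C9 and the methyl group on C5. At the saddle point the reacting atoms form a ring of five atoms.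

The saddle point and the minima on both sides were optimised at B3LYP-D3(BJ)/def2-SVP. Every other level in these notes is a single point on those geometries. Open questions: how high is the barrier, what is the reaction energy, and how far do these numbers differ from level to level?

Start with the level of the geometry itself. The level is B3LYP-D3(BJ)/def2-SVP in the gas phase, the energies are given in electronic energy and a barrier is counted from the separated molecules, unless something else is named. For the climb to the saddle point the calculation gives a 12.4 kcal/mol barrier above the separated molecules, in electronic energy at B3LYP-D3(BJ)/def2-SVP in the gas phase. Between the two sides of the step there is a reaction energy of -27.5 kcal/mol between the separate, relaxed molecules of the two sides, in electronic energy at B3LYP-D3(BJ)/def2-SVP in the gas phase.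

Next single point: B3LYP/6-31G(d). What does the climb come to there? This one has a 19.0 kcal/mol barrier above the separated molecules, in electronic energy at B3LYP/6-31G(d)//B3LYP-D3(BJ)/def2-SVP in the gas phase. Set against B3LYP-D3(BJ)/def2-SVP, B3LYP/6-31G(d)//B3LYP-D3(BJ)/def2-SVP raises the barrier, counted from the separated molecules, by 6.6 kcal/mol; both barriers are in electronic energy in the gas phase. For the two sides, note a reaction energy of -20.3 kcal/mol between the separate, relaxed molecules of the two sides, in electronic energy at B3LYP/6-31G(d)//B3LYP-D3(BJ)/def2-SVP in the gas phase.

Now another functional on that basis set: M06-2X/6-31G(d). What happens to each number with this change? On those same geometries there is a 15.4 kcal/mol barrier above the separated molecules, in electronic energy at M06-2X/6-31G(d)//B3LYP-D3(BJ)/def2-SVP in the gas phase. Set against B3LYP-D3(BJ)/def2-SVP, M06-2X/6-31G(d)//B3LYP-D3(BJ)/def2-SVP raises the barrier, counted from the separated molecules, by 3.0 kcal/mol; both barriers are in electronic energy in the gas phase. The two sides stand at a reaction energy of -34.1 kcal/mol between the separate, relaxed molecules of the two sides, in electronic energy at M06-2X/6-31G(d)//B3LYP-D3(BJ)/def2-SVP in the gas phase.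

Then one basis set after the other: the next level keeps the functional of the previous one and has a different basis set. What comes out for the two numbers here? Write down a 21.2 kcal/mol barrier above the separated molecules, in electronic energy at M06-2X/def2-TZVP//B3LYP-D3(BJ)/def2-SVP in the gas phase. For the two sides, note a reaction energy of -27.2 kcal/mol between the separate, relaxed molecules of the two sides, in electronic energy at M06-2X/def2-TZVP//B3LYP-D3(BJ)/def2-SVP in the gas phase. Set against B3LYP-D3(BJ)/def2-SVP, M06-2X/def2-TZVP//B3LYP-D3(BJ)/def2-SVP raises the barrier, counted from the separated molecules, by 8.8 kcal/mol; both barriers are in electronic energy in the gas phase.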